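On the alkyne `COC(=O)C[C:5]#[C:6]C`, C6 carries a methyl group and C5 a methylene that bears the ester group. On the ylide `C[N+:8](=[CH2:9])[CH2-:4]`, N8 carries a methyl group and joins the two carbon ends, C4 and C9. The reaction `C[N+:8](=[CH2:9])[CH2-:4].COC(=O)C[C:5]#[C:6]C>>COC(=O)C[C:5]1=[C:6](C)[CH2:9][N:8](C)[CH2:4]1` forms C9-C6 and C4-C5 and closes a five-membered ring. This is the (methoxycarbonyl)methyl member. In the cyanomethyl member, `C[C:6]#[C:5]CC#N`, the methylene on C5 bears a cyano group, and the rest of the alkyne stays as drawn. The change sits on C5, an atom that gains a bond, and the ester or cyano group itself stands one saturated carbon away from that atom.

The forecaster reasoned that both groups could act only through an inductive pull along the methylene. It reasoned that the cyano group should pull somewhat harder and should trim the barrier a little. The forecaster judged that the slender cyanomethyl group should also resist the approaching ylide ends slightly less. The forecaster concluded that the two barriers should lie very close together, with a small gap in favour of the cyanomethyl member.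

Unless something else is named, an energy here is an electronic energy at ωB97M-V/def2-TZVP on geometries from B3LYP-D3(BJ)/def2-SVP in the gas phase and a barrier is counted from the separated molecules. Now the two barriers. The blind forecast that the two barriers would come out about the same does not hold: the barrier in electronic energy above the separated molecules at ωB97M-V/def2-TZVP//B3LYP-D3(BJ)/def2-SVP in the gas phase for the cyanomethyl member, -1.1 kcal/mol, is lower than that for the (methoxycarbonyl)methyl member, 0.3 kcal/mol. The blind forecast of 0.5 kcal/mol for the gap between the two barriers in electronic energy above the separated molecules at ωB97M-V/def2-TZVP//B3LYP-D3(BJ)/def2-SVP in the gas phase came out 0.9 kcal/mol too small. In the calculation, the barrier in electronic energy above the separated molecules at ωB97M-V/def2-TZVP//B3LYP-D3(BJ)/def2-SVP in the gas phase of the (methoxycarbonyl)methyl member lies 1.4 kcal/mol above that of the cyanomethyl member.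

Next come the transition states, where the reacting atoms form a ring of five atoms in each member. By bond order is meant the Wiberg bond order in the IAO basis, by charge the IAO charge, at B3LYP-D3(BJ)/def2-SVP. C5 bears the changed group, and the distance to ask about is C4-C5. The two members are about the same in the C4-C5 distance, the charge on C9, the charge on C4, the charge on C6 and the charge on C5, all at the transition state. At the other forming bond, C9-C6 at the transition state of the cyanomethyl member, 2.53 Å, is longer than that bond at the transition state of the (methoxycarbonyl)methyl member, 2.48 Å. Each member can then be read on its own. C4-C5 at the transition state of the (methoxycarbonyl)methyl member, 2.52 Å, is longer than C9-C6, 2.48 Å, and at the transition state of the (methoxycarbonyl)methyl member, C9-C6 and C4-C5 are about equally far along. C9-C6 at the transition state of the cyanomethyl member, 2.53 Å, and C4-C5, 2.51 Å, are about the same, and at the transition state of the cyanomethyl member, C4-C5 and C9-C6 are about equally far along. On the position along the path, the transition state is early in both members.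

The step ends in the closed ring, and the reaction energy in electronic energy between the separate, relaxed molecules of the two sides at ωB97M-V/def2-TZVP//B3LYP-D3(BJ)/def2-SVP in the gas phase for the (methoxycarbonyl)methyl member, -87.2 kcal/mol, is higher than that for the cyanomethyl member, -88.4 kcal/mol. One further comparison returns to the barriers: the barrier in electronic energy above the separated molecules at B3LYP-D3(BJ)/def2-SVP in the gas phase for the cyanomethyl member, -3.9 kcal/mol, and that for the (methoxycarbonyl)methyl member, -3.0 kcal/mol, are about the same.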